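`O=C1C[CH2:3][CH2:1][NH:8]1`

Which bonds between C1, C3, H1 and N8 have to be made and broken in `O=C1C[CH2:3][CH2:1][NH:8]1>>O=C(C[CH3:3])[NH+:8]=[CH-:1]`, and what margin belongs on the barrier of a further step of its class?

This step is classed by the bonds that change in it: a carbon-hydrogen bond forms, a carbon-carbon bond breaks, a carbon-hydrogen bond breaks and a carbon-nitrogen single bond becomes a double bond; the other members are steps that start from one molecule, taken from two public data sets and computed anew, that share this pattern. For the class it counts which bonds change and which of them share an atom, nothing else in the molecule; no member has more than 10 non-hydrogen atoms.

C3-H1 has to be made, C1-H1 and C3-C1 have to be broken, and C1-N8 rises to a double bond. The reactant is a five-membered lactam: its ring runs from the carbonyl carbon through an unlabelled methylene group to C3, on to C1 and N8, and closes at the carbonyl carbon. C3 is a methylene carbon bonded to that unlabelled group and to C1. C1 is also a methylene carbon, bonded to C3 and N8, and H1 is one of its two hydrogens. N8 is the amide nitrogen, bearing one hydrogen and bonded to the carbonyl carbon and to C1. H1 changes partner, from C1 to C3. At the saddle point C1, C3 and H1 form a ring of three atoms, and N8 lies outside it. The product is an open chain: C3 is now a methyl end carrying the former H1, N8 now bears a formal positive charge and a double bond to C1, and C1, with one hydrogen, ends the chain with a formal negative charge.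

Both barriers count from the minimum at the reactant end of the path, at B3LYP-D3(BJ)/def2-SVP, with geometries and harmonic frequencies of that level, as an ideal gas at 298.15 K and 1 atm; in this class one molecule passes through the saddle point. A Gibbs free energy of activation adds to the electronic barrier the changes in zero-point energy, thermal enthalpy and, times minus the temperature, entropy. A correction of -4.4 kcal/mol leads from this step's barrier of 88.3 kcal/mol in electronic energy to 83.9 kcal/mol in free energy. A lone molecule gives up neither its translation nor much of its rotation on the way up, so the entropy term stays small: -0.1 kcal/mol. The class is counted over 89 steps: their median correction is -5.5 kcal/mol, and four in five of them fall between -6.4 kcal/mol and -4.3 kcal/mol; the step told here lies inside that range. Taking 5.5 kcal/mol off the electronic barrier of each of these steps gave the one in free energy to within 1.2 kcal/mol in at least four cases in five: the margin to keep. Here: 88.3 kcal/mol less 5.5 kcal/mol leaves 82.8 kcal/mol, against 83.9 kcal/mol computed: 1.1 kcal/mol apart, inside the margin.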